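`[CH2:8]=[CH:7][CH:4]=[CH2:3].FC[CH:5]=[O:2]>>FC[C@@H:5]1[CH2:8][CH:7]=[CH:4][CH2:3][O:2]1`

`C1CC1/[CH:8]=[CH:7]/[CH:4]=[CH2:3].FC[CH:5]=[O:2]>>FC[C@@H:5]1[C@H:8](C2CC2)[CH:7]=[CH:4][CH2:3][O:2]1`

Taken from left to right as drawn, each of the two reactions is a hetero-Diels-Alder reaction of a diene with a heterodienophile.

One group separates the two reactions: the hydrogen on C8 in the hydrogen member is a cyclopropyl group in the cyclopropyl member. The left-hand side of each reaction holds two molecules: a diene whose four carbons run C8, C7, C4, C3, with double bonds at C8-C7 and C4-C3, and an aldehyde with its double bond at C5-O2 and a fluoromethyl group on C5. The right-hand side of each holds one molecule, a six-membered ring of O2, C3, C4, C7, C8 and C5. Two bonds are new there: C8-C5 forms and C3-O2 forms, and these close the ring. C5-O2 drops to a single bond. C8-C7 drops to a single bond. C4-C3 drops to a single bond. C7-C4 rises to a double bond. The changed group stands directly on an atom whose bonds change. On the left-hand side of the cyclopropyl member it is attached to C8, the diene carbon at the end of the double bond C8-C7; on the right-hand side it is attached to the ring atom C8, now bonded to C5.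

Lower means more negative or less positive, and a lower member is named only where the two differ by more than 1.0 kcal/mol; at neither level is a structure relaxed again: reactants and products stand as optimised at B3LYP-D3(BJ)/def2-SVP; right-hand side less left-hand side, taken between the separate, relaxed molecules of the two sides: that is either member's reaction energy; the four reaction energies are electronic energies, computed for the gas phase.

At B3LYP-D3(BJ)/def2-SVP the hydrogen member shows a reaction energy of -30.0 kcal/mol, the cyclopropyl member one of -27.7 kcal/mol; the two differ by 2.3 kcal/mol, with the hydrogen member the lower.

The hydrogen member's reaction energy at B3LYP-D3(BJ)/def2-TZVP amounts to -22.6 kcal/mol, the cyclopropyl member's to -19.0 kcal/mol; the difference comes to 3.6 kcal/mol, and the lower value belongs to the hydrogen member.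

The difference, the cyclopropyl member's reaction energy less the hydrogen member's, is what a formal exchange would cost or give: the cyclopropyl member's reaction forwards together with the hydrogen member's backwards.

The hydrogen member's reaction energy shifts by +7.4 kcal/mol between B3LYP-D3(BJ)/def2-SVP and B3LYP-D3(BJ)/def2-TZVP; the cyclopropyl member's shifts by +8.7 kcal/mol: the difference goes from +2.3 kcal/mol to +3.6 kcal/mol, a change of 1.3 kcal/mol.

For this class the count runs over 1,499 pairs, which draw on 1,358 reactions: a pair's difference changes by a median of 0.5 kcal/mol, against 7.2 kcal/mol for a reaction energy alone, both as sizes; in eight pairs out of ten the change is 1.1 kcal/mol or less; 1,075 pairs can be ranked at B3LYP-D3(BJ)/def2-SVP, and at B3LYP-D3(BJ)/def2-TZVP the ranking is unchanged in 990, reversed in 3 and lost, as too close, in 82; the pairs counted for the class include this pair.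

For a pair of the class that was not counted, the difference at B3LYP-D3(BJ)/def2-SVP is kept as the estimate at B3LYP-D3(BJ)/def2-TZVP, with 1.1 kcal/mol either way covering eight cases out of ten; of the 1,075 ranked pairs the ranking survives in 990; single reaction energies are shifted at least twice as much, 7.2 kcal/mol against 0.5 kcal/mol in the median; agreement between the two settings is counted; the accuracy of either level is a separate matter.

The rule, applied to this pair, misses by 1.3 kcal/mol, outside the 1.1 kcal/mol allowed; the ranking is the same both times: the hydrogen member lies lower at B3LYP-D3(BJ)/def2-SVP and at B3LYP-D3(BJ)/def2-TZVP.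

How often such an estimate holds was counted on some computed cases of the class; for further cases it may hold less often.

On the same geometries the more reliable ωB97M-V/def2-TZVP gives reaction energies of -29.8 kcal/mol for the hydrogen member and -28.1 kcal/mol for the cyclopropyl member.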